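The ring in which the bonds change is made of atoms labelled in this reaction: `C/[C:4](C1CC1)=[S+:7]\[O-:2].FC(F)(F)[C:6]#[CH:9]>>C[C@:4]1(C2CC2)[S:7][O:2][C:6](C(F)(F)F)=[CH:9]1`. At the saddle point, C4, S7, O2, C6 and C9 form a ring of five atoms. The step drawn here, read from left to right, is a 1,3-dipolar cycloaddition of a sulfine (a thiocarbonyl oxide) to an alkyne.

What can be read from the drawing alone? On the left, C4 carries a methyl group and a cyclopropyl group and is doubly bonded to S7. S7 bears a formal positive charge and is bonded to O2, which bears a formal negative charge. In the partner, C6 carries the trifluoromethyl group and is triply bonded to C9, which carries one hydrogen. Which new bonds does the product demand? C4-C9 forms, and O2-C6 forms. C4-S7 drops to a single bond, and C9-C6 stands as a double bond in the product.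

The drawing carries no energy, though. How high is the barrier, and at which level is that question being put? The saddle point and the minima on both sides were optimised at B3LYP-D3(BJ)/def2-SVP, and each other level here is a single point on those geometries. Unless something else is named, an energy here is an electronic energy at B3LYP-D3(BJ)/def2-SVP in the gas phase, and a barrier is counted from the separated molecules.

Three other levels remain open. Which way does the barrier shift at each of them, and by how much? Going from B3LYP-D3(BJ)/def2-SVP to B3LYP/6-31G(d)//B3LYP-D3(BJ)/def2-SVP, in electronic energy in the gas phase, raises the barrier, counted from the separated molecules, by 7.7 kcal/mol. The next level keeps the functional of the optimisation and changes the basis set. Going from B3LYP-D3(BJ)/def2-SVP to B3LYP-D3(BJ)/def2-TZVP//B3LYP-D3(BJ)/def2-SVP, in electronic energy in the gas phase, raises the barrier, counted from the separated molecules, by 8.1 kcal/mol. The last one keeps that basis set and changes the functional. Going from B3LYP-D3(BJ)/def2-SVP to ωB97M-V/def2-TZVP//B3LYP-D3(BJ)/def2-SVP, in electronic energy in the gas phase, raises the barrier, counted from the separated molecules, by 9.3 kcal/mol.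

A shift is still a difference, and a careful reader wants the barriers themselves. What does each level actually give, taken in the same order? The calculation starts from a barrier of 11.5 kcal/mol in electronic energy above the separated molecules at B3LYP-D3(BJ)/def2-SVP in the gas phase. Then comes a barrier of 19.1 kcal/mol in electronic energy above the separated molecules at B3LYP/6-31G(d)//B3LYP-D3(BJ)/def2-SVP in the gas phase. The third figure is a barrier of 19.5 kcal/mol in electronic energy above the separated molecules at B3LYP-D3(BJ)/def2-TZVP//B3LYP-D3(BJ)/def2-SVP in the gas phase. The fourth is a barrier of 20.8 kcal/mol in electronic energy above the separated molecules at ωB97M-V/def2-TZVP//B3LYP-D3(BJ)/def2-SVP in the gas phase.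

One question is left: what separates the two ends of the step, the starting molecules and the ring product? The optimisation's own level has a reaction energy in electronic energy between the separate, relaxed molecules of the two sides at B3LYP-D3(BJ)/def2-SVP in the gas phase that comes to -64.3 kcal/mol. Then comes a reaction energy in electronic energy between the separate, relaxed molecules of the two sides at B3LYP/6-31G(d)//B3LYP-D3(BJ)/def2-SVP in the gas phase that comes to -55.1 kcal/mol. The third figure is a reaction energy in electronic energy between the separate, relaxed molecules of the two sides at B3LYP-D3(BJ)/def2-TZVP//B3LYP-D3(BJ)/def2-SVP in the gas phase that comes to -45.7 kcal/mol. The fourth is a reaction energy in electronic energy between the separate, relaxed molecules of the two sides at ωB97M-V/def2-TZVP//B3LYP-D3(BJ)/def2-SVP in the gas phase that comes to -53.6 kcal/mol.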